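Start from the drawing, `O/[N:2]=[CH:4]/O.C/[CH:7]=[CH:3]\C>>C[CH:7]1[CH:3](C)[N:2](O)[CH:4]1O`: a hydroxyl group sits on N2 and another on C4, and a methyl group sits on each of C3 and C7. A carbon-carbon bond forms, a carbon-nitrogen bond forms, a carbon-carbon double bond becomes a single bond and a carbon-nitrogen double bond becomes a single bond: this step and the other members of its class, steps that start from two molecules, taken from a public data set and computed anew, share this pattern of bonds. Membership goes by the changing bonds and by which of them share an atom, not by what else the molecules bear; the largest member has 10 non-hydrogen atoms. Notes on the two molecules. The one on the left is tiny: just the double bond C4-N2, with its two hydroxyl groups drawn trans across it and one hydrogen on C4. The one on the right is a four-carbon alkene, with the double bond C3-C7 in the middle of the chain, one hydrogen on each of those carbons, and the two methyl groups drawn cis. Neither molecule has a ring, and neither carries a formal charge. Each double bond supplies one end to each new bond: C7-C4 forms and C3-N2 forms. C3-C7 drops to a single bond, and C4-N2 drops to a single bond. At the saddle point the reacting atoms form a ring of four atoms. The product is an azetidine, a four-membered ring of one nitrogen and three carbons. In it, N2 bears C3, C4 and its hydroxyl group; C4 bears N2, C7, its hydroxyl group and a hydrogen; C3 bears N2, C7, a methyl group and a hydrogen; C7 bears C3, C4, a methyl group and a hydrogen. Geometries from B3LYP-D3(BJ)/def2-SVP; on them electronic energies in the gas phase, barriers from the separated molecules. From B3LYP/def2-SVP to B3LYP-D3(BJ)/def2-SVP this step's barrier goes from 69.0 kcal/mol to 62.4 kcal/mol: by -6.6 kcal/mol. Over 85 steps of the class, computed alike, that change has a median of -7.2 kcal/mol; its middle eight tenths run from -8.4 kcal/mol to -5.9 kcal/mol: this step lies inside that span. What carries over to a next step computed alike is the barrier at B3LYP/def2-SVP plus the class's median, with an allowance of 1.3 kcal/mol, as an estimate of the barrier at B3LYP-D3(BJ)/def2-SVP: of the steps counted, eight of ten or more bear that out. Taken as it is, this step's barrier at B3LYP/def2-SVP misses the one at B3LYP-D3(BJ)/def2-SVP by 6.6 kcal/mol; adding the median gives 61.8 kcal/mol and leaves 0.6 kcal/mol: within the allowance. This step is itself among the 85 steps counted.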